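Look at `C=[C:1]([N:5](C)C)[CH:8](N)[C:3]#N` and read off what surrounds the reacting atoms. C1 is an alkene carbon: it carries a terminal methylene group, the dimethylamino nitrogen N5, and the neighbouring carbon C8. C8 holds a hydrogen, an amino group and the cyano carbon C3. So N5 and C3 sit on adjacent carbons, joined through C1 and C8.

What has to happen to reach `C=[C:1]=[CH:8]N` and `C[N:5](C)[C:3]#N`? The cyano group passes from carbon to nitrogen. N5-C3 forms. C8-C3 breaks, and N5-C1 breaks. C8-C1 rises to a double bond, which leaves C1 with two double bonds in the aminoallene fragment. The dimethylamino group departs with the cyano group attached to it.

Which atoms take part at the saddle point? C1, N5, C3 and C8, and there they form a ring of four atoms. The saddle point and the minima on both sides of it were optimised at B3LYP-D3(BJ)/def2-SVP; the other levels are single points on those geometries.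

Now the questions you want answered. How high is the barrier of this exchange at the geometry's own level? What does the reaction cost from one end of the path to the other? And what does each of the other levels say? A word on the convention before any energy: barriers are counted from the minimum at the reactant end of the path; unless something else is named they are given in electronic energy, in the gas phase, at B3LYP-D3(BJ)/def2-SVP.

For the climb, the calculation finds an 85.4 kcal/mol barrier in electronic energy above the minimum at the reactant end of the path at B3LYP-D3(BJ)/def2-SVP in the gas phase. Across the path it gives a reaction energy of 27.8 kcal/mol in electronic energy between the minima at the two ends of the path at B3LYP-D3(BJ)/def2-SVP in the gas phase.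

What remains once the dispersion term is left out? You get an 85.8 kcal/mol barrier in electronic energy above the minimum at the reactant end of the path at B3LYP/def2-SVP//B3LYP-D3(BJ)/def2-SVP in the gas phase, alongside a reaction energy of 24.0 kcal/mol in electronic energy between the minima at the two ends of the path at B3LYP/def2-SVP//B3LYP-D3(BJ)/def2-SVP in the gas phase. As for the term itself, at B3LYP-D3(BJ)/def2-SVP, in electronic energy, the D3(BJ) dispersion term moves the barrier, counted from the minimum at the reactant end of the path, by 0.4 kcal/mol, which counts as about the same.

Then the third level. Its single points yield a 92.5 kcal/mol barrier in electronic energy above the minimum at the reactant end of the path at M06-2X/def2-TZVP//B3LYP-D3(BJ)/def2-SVP in the gas phase, and with it a reaction energy of 30.4 kcal/mol in electronic energy between the minima at the two ends of the path at M06-2X/def2-TZVP//B3LYP-D3(BJ)/def2-SVP in the gas phase. How does that stand against the geometry's own level? In electronic energy in the gas phase, the change from B3LYP-D3(BJ)/def2-SVP to M06-2X/def2-TZVP//B3LYP-D3(BJ)/def2-SVP raises the barrier, counted from the minimum at the reactant end of the path, by 7.1 kcal/mol.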